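Let us put the step on the board: `c1cccnc1/C=N/Nc1n[c:9](-c2cccc3ccccc23)[cH:4]s1.[CH3:1]>>c1cc2c(cc1)c([C:9]1N=C(S[C@@H:4]1[CH3:1])N/N=C/c1ccccn1)ccc2`. The substrate holds a five-membered ring of one sulfur, one nitrogen and three carbons, and the methyl radical is its partner. C4 carries one hydrogen and sits next to the ring sulfur. Its neighbour C9 carries the naphthyl group and is bonded to the ring nitrogen. The third ring carbon, between sulfur and nitrogen, carries a chain with two nitrogens and a pyridine ring at its tip. The drawing shows an addition of a small carbon radical to a carbon of a five-membered aromatic ring. One new bond appears in the drawing, C4-C1, and the ring bond C9-C4 falls to a single bond. In the product C4 holds its hydrogen, the methyl group and the sulfur, and the unpaired electron stands on C9, beside the naphthyl group. How far apart are C4 and C1 at the saddle? How far has the ring bond stretched there, set beside its length on the two sides of the step? For the ring bond in the substrate, the computed structure shows C9-C4 measuring 1.36 Å at the start of the path. Next to it stand C4-C1 at 2.34 Å at the saddle and C9-C4 at 1.39 Å in the transition state. On the other side of the step we find C4-C1 of length 1.53 Å at the end of the path and C9-C4 at 1.52 Å at the product end. Now, what does the step cost, and where does it come out? For the energies, barriers start from the separated molecules, as gas-phase electronic energy. A neural network potential named OrbMol v2 gave the coordinates and energies. The addition of the methyl radical to C4 has a 6.1 kcal/mol barrier. The calculation closes the step with a -36.0 kcal/mol reaction energy between the separate, relaxed molecules of both sides. One starting conformer underlies the barrier. The potential was fitted to ωB97M-V/def2-TZVPD. The energy of the separated reactants was raised by four tenths of a kcal/mol, a shift fitted to DFT on steps of this kind.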